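The ring of atoms in which the bonds change is read from the reaction as drawn, `[CH:1]#[N+:7][NH-:6].CC(C)[C:2](C)=[CH2:9]>>CC(C)[C@:2]1(C)[NH:6][N:7]=[CH:1][CH2:9]1`. At the saddle point it holds five atoms: C1, N7, N6, C2 and C9. Three of them come from `[CH:1]#[N+:7][NH-:6]`, an open chain of three heavy atoms. C1 carries one hydrogen and is triply bonded to N7; N7 bears a formal positive charge; N6 carries one hydrogen and bears a formal negative charge. The other two atoms come from `[CH2:9]=[C:2](C)C(C)C`, an alkene whose double bond joins the methylene end C9 to C2. C2 also carries a methyl group and an isopropyl group, and both stay on C2 throughout the step.

Now set the two ends of the chain against the two ends of the double bond. The product `CC(C)[C@@:2]1(C)[CH2:9][CH:1]=[N:7][NH:6]1` joins C1 to the methylene end C9 and N6 to the substituted carbon C2. Two new bonds thus arise, C1-C9 and N6-C2, in the same step, and the chain and the alkene become one molecule. As drawn, the product ring runs from C2 through N6, N7, C1 and C9 back to C2, a ring of five atoms. N6 and C1 each keep their hydrogen, C9 remains a methylene group, and the formal charges of the chain are gone from the drawn product. C2 now bears four different substituents: the methyl group, the isopropyl group, N6 and C9. The product is drawn as one configuration at that centre.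

The drawing fixes which atoms end up bonded. The height of the saddle point above the complex of the two molecules is a question for the calculation.

Each number in a solvent rests on single points at the gas-phase geometries, in electronic energy at B3LYP-D3(BJ)/def2-SVP, and is set against the gas phase; the barrier is counted from the complex of the two partners; up to 0.5 kcal/mol counts as about the same. For this ring closure the calculation gives a barrier of 9.8 kcal/mol in the gas phase. For acetonitrile, the conductor-like model raises the barrier by 1.5 kcal/mol; SMD raises it by 0.9 kcal/mol. For toluene, the conductor-like model raises the barrier by 0.9 kcal/mol; SMD raises it by 0.1 kcal/mol: the second counts as about the same as in the gas phase. Acetonitrile leaves the barrier 0.6 kcal/mol above where toluene leaves it, both in the conductor-like model. By charge is meant the IAO charge. The labelled atoms are C1, N7 and N6 of the chain and C2 and C9 of the alkene as drawn; at them C1-C9 and N6-C2 form, C1-N7 drops to a double bond and C9-C2 drops to a single bond. At the transition state the labelled atoms bear 0.16 e less charge, signs aside, than at the reactant end of the path. Take 100 steps computed alike whose labelled atoms bear over 0.10 e less charge, signs aside, at the transition state: acetonitrile in the conductor-like model lowers the barrier in 31 of them, leaves it about the same in 37 and raises it in 32; this step is among the 32 with the higher barrier; in SMD acetonitrile raises this step's barrier.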